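Bonds to make and break in `CC(C)C[C:1]#[C:9][CH2:3][O:4][CH:6]=[CH2:7]>>CC(C)C[C:1]([CH2:7][CH:6]=[O:4])=[C:9]=[CH2:3]`: C7-C1 forms and O4-C3 breaks. As drawn, from left to right, this step is a propargyl Claisen-type [3,3]-sigmatropic rearrangement to an allene.

Start with the reactant, an open-chain ether. O4 carries two carbons. One is C6, the inner carbon of a vinyl group, double-bonded to the terminal methylene C7. The other is the methylene C3, which is attached to C9, one end of an internal alkyne. The other alkyne carbon, C1, bears an isobutyl group. That group is the only substituent on the reacting atoms: beyond the chain, C3, C6 and C7 carry hydrogens alone.

Read the reacting atoms as a chain: C7, C6, O4, C3, C9, C1. The new bond joins the two ends of this chain, and the bond that breaks is its middle link. The other four links stay but change order. On the vinyl side, C7-C6 drops to a single bond and C6-O4 rises to a double bond. On the alkyne side, C9-C1 drops from a triple to a double bond and C3-C9 rises to a double bond. At the saddle point these reacting atoms form a ring of six atoms. The bonds of the isobutyl group are the same on both sides of the arrow.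

The product is again an open chain, with two new features. One is an allene made of C1, C9 and C3, with C3 as its terminal methylene and C1 bearing the isobutyl group and C7. The other is an aldehyde: C7 is now a methylene between C1 and C6, and C6 holds one hydrogen and O4 as its carbonyl oxygen.

In this class one molecule passes through the saddle point; level, geometries and harmonic frequencies: B3LYP-D3(BJ)/def2-SVP; an ideal gas, 298.15 K, 1 atm; barriers count from the reactant at its lowest located minimum. From electronic to Gibbs free energy a barrier adds three changes: zero-point energy, thermal enthalpy, and entropy times minus the temperature. The barrier goes from 28.7 kcal/mol in electronic energy to 28.8 kcal/mol in free energy: by +0.1 kcal/mol. By itself the entropy term is +2.4 kcal/mol: on one molecule's way to the saddle point, translation and nearly all rotation stay as they were. 177 reactions of the class are counted: their median correction is -0.6 kcal/mol, and four of five run from -1.4 kcal/mol to +0.5 kcal/mol; here it lies inside that range. For a further reaction of the class: its electronic barrier less 0.6 kcal/mol, margin 1.1 kcal/mol: enough in at least four of five counted reactions. Here: 28.1 kcal/mol with the median correction, 28.8 kcal/mol by the calculation: 0.7 kcal/mol apart, inside the margin.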